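`Br[C:10]([CH:5]=[C:3]=[O:2])=[O:1].C[CH:8]=[O:4]`

Bromine sits on C10 of `Br[C:10]([CH:5]=[C:3]=[O:2])=[O:1]`, and the same carbon carries the doubly bonded O1 and a single bond to C5; a methyl group and a hydrogen sit on the carbonyl carbon C8 of `C[CH:8]=[O:4]`; the product as drawn is `C[C@H:8]1[O:1][C:10](Br)=[CH:5][C:3](=[O:2])[O:4]1`. The step drawn here, read from left to right, is a [4+2] cycloaddition of an alpha-oxoketene with a carbonyl compound to a 1,3-dioxin-4-one.

The bromine-bearing molecule has a chain of five heavy atoms beside the bromine: O1, C10, C5, C3 and O2. C5 bears one hydrogen and a double bond to C3. C3 carries a double bond to O2 and no further group, and it is the middle carbon of the ketene unit. Acetaldehyde, the partner, contributes its carbonyl group, the double bond C8-O4. Two bonds form: O1-C8 links the oxygen of the bromocarbonyl group to the aldehyde carbon, and C3-O4 links the ketene carbon C3 to the aldehyde oxygen. In the same step O1-C10 drops to a single bond, C10-C5 rises to a double bond, C5-C3 drops to a single bond and C8-O4 drops to a single bond. No bond breaks, and neither the bromine nor the methyl group changes its carbon. The new ring has six members: O1, C10, C5, C3, O4 and C8. In it C10 bears bromine and a double bond to C5, C3 is a carbonyl carbon bonded to the ring oxygen O4, and C8 bears the methyl group, a hydrogen and two ring oxygens, as a stereocentre drawn in one configuration.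

Barriers from the complex of the two partners, in electronic energy, in the gas phase, on geometries optimised at B3LYP-D3(BJ)/def2-SVP. Counted from the separated molecules this step's barrier at B3LYP/def2-SVP is 2.9 kcal/mol: the two first bind to a complex 3.1 kcal/mol below them, and it is from that complex that the climb to the saddle point starts; so the barriers here count from it. The depth of the complex is no sharp number here: in a double-zeta basis close partners borrow each other's basis functions, and that lowers both the complex and the transition state by a few kcal/mol against the separated molecules. The barrier of this step: 6.0 kcal/mol at B3LYP/def2-SVP; 5.0 kcal/mol at B3LYP-D3(BJ)/def2-SVP; the move, -1.0 kcal/mol. The 248 steps of its class computed alike show -0.7 kcal/mol in the median for that change, eight of ten between -1.7 kcal/mol and +1.4 kcal/mol: this step lies inside that span. Add the class's median to a barrier at B3LYP/def2-SVP: in eight of ten or more of these steps the sum lay within 2.1 kcal/mol of the barrier at B3LYP-D3(BJ)/def2-SVP; on a next step of the class allow for as much. On this step itself 6.0 kcal/mol with the median added gives 5.3 kcal/mol, 0.3 kcal/mol from the 5.0 kcal/mol at B3LYP-D3(BJ)/def2-SVP: within that allowance; without the median added the miss is 1.0 kcal/mol; this step is one of the 248 steps counted.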